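Look at the groups around the reacting atoms in this reaction: `CS[C:1](=[S:8])[O:7][C@H:6](C(=O)C(F)(F)F)[CH3:4]>>CS[C:1]([SH:8])=[O:7].O=C(C(F)(F)F)[CH:6]=[CH2:4]`. C6 carries a trifluoroacetyl group, one hydrogen and the methyl carbon C4, and through O7 it is tied to C1, the thiocarbonyl carbon, which also bears a methylthio group. The step drawn here, read from left to right, is a Chugaev elimination.

What is the reactant, then? You have a single molecule, `CS[C:1](=[S:8])[O:7][C@@H:6]([CH3:4])C(=O)C(F)(F)F`, a xanthate ester: O7 links the secondary carbon C6 to C1, and S8 stands doubly bound on C1 as a thione sulfur. C4 has three hydrogens, and H4 is one of them. C6 is a stereocentre as drawn.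

What has to change? H4 has to pass from C4 to S8: the H4-C4 bond breaks and the H4-S8 bond forms. The C6-O7 bond breaks as well, and that parts the molecule in two. Three further bonds change their order. C4-C6 rises to a double bond, O7-C1 rises to a double bond, and C1-S8 drops to a single bond.

Which atoms take part? Count them along the path of H4: H4, S8, C1, O7, C6, C4. At the saddle point these reacting atoms form a ring of six atoms.

And what comes out? You get two molecules. One is `CS[C:1](=[O:7])[SH:8]`, a thiol sulfur and a carbonyl oxygen on C1, with the methylthio group still in place. The other is `[CH2:4]=[CH:6]C(=O)C(F)(F)F`, an enone: C6 keeps the trifluoroacetyl group, C4 is now a terminal methylene, and the stereocentre is gone.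

Both barriers are electronic energies in the gas phase, counted from the reactant at its lowest located minimum, on geometries from B3LYP-D3(BJ)/def2-SVP. From B3LYP-D3(BJ)/def2-SVP to ωB97M-V/def2-TZVP this step's barrier goes from 35.9 kcal/mol to 43.8 kcal/mol: by +7.9 kcal/mol. Among the 94 steps of its class computed alike the median move is +6.1 kcal/mol; between +5.3 kcal/mol and +7.6 kcal/mol lie eight of ten: this step lies over the upper end of that span. The barrier at B3LYP-D3(BJ)/def2-SVP with the class's median added came within 1.5 kcal/mol of the barrier at ωB97M-V/def2-TZVP in eight of ten or more of these steps: allow for as much on a next step of the class. On this step itself 35.9 kcal/mol with the median added gives 42.0 kcal/mol, 1.8 kcal/mol from the 43.8 kcal/mol at ωB97M-V/def2-TZVP: outside that allowance; taken as it is, the barrier at B3LYP-D3(BJ)/def2-SVP misses that at ωB97M-V/def2-TZVP by 7.9 kcal/mol; this step is one of the 94 steps counted.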